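Which bonds have to be made and broken, named by atom label, in `C[C@@:2](C=O)([CH3:3])[N+:1](C)(C)[O-:4]>>C[C:2](C=O)=[CH2:3].C[N:1](C)[OH:4]`? As drawn, from left to right, this step is a Cope elimination.

H3-O4 forms, H3-C3 breaks and C2-N1 breaks, while C3-C2 rises to a double bond. H3 passes from C3 to O4.

What is the reactant, `C[C:2]([CH3:3])(C=O)[N+:1](C)(C)[O-:4]`? It is a neutral molecule with two formal charges: N1 is positive and bonded to two methyl groups, C2 and O4, and O4 is negative and bonded to N1 alone.

What sits at C2 and C3? C2 bears N1, C3, a methyl group and an aldehyde group. C3 is a methyl carbon, and H3 is one of its three hydrogens.

What comes out? Two molecules without formal charges. `[CH2:3]=[C:2](C)C=O` is an unsaturated aldehyde with C3 as its methylene end. `C[N:1](C)[OH:4]` is a hydroxylamine in which O4 carries the former H3.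

As its zero a barrier has the reactant at its lowest located minimum; barriers are told in electronic energy, at B3LYP-D3(BJ)/def2-SVP; no structure was relaxed in a solvent model: each such model acts on the gas-phase geometries as they are. The barrier of this step is 14.1 kcal/mol in a conductor-like polarizable continuum model of acetonitrile, 13.2 kcal/mol in the SMD (solvation model based on density) continuum model of acetonitrile, a shift of -0.9 kcal/mol with the change of model. Across the 64 steps counted in this class, this change of model moves the barrier by -1.2 kcal/mol in the median; -1.6 kcal/mol to -0.8 kcal/mol covers eight of ten steps; this step belongs to those counted and lies within that span. For a further step that belongs to this class, to get the barrier in the SMD model of acetonitrile, take 1.2 kcal/mol off the one in the conductor-like model of acetonitrile; the margin that goes with the estimate is 0.4 kcal/mol, the farthest that the span runs from its median; such a margin leaves each model's own error aside. Carried out on this step, the rule gives 14.1 kcal/mol less 1.2 kcal/mol, that is 12.9 kcal/mol; the calculation in the SMD model of acetonitrile gives 13.2 kcal/mol; the gap, 0.3 kcal/mol, lies inside the margin; had nothing been taken off, 0.9 kcal/mol would lie between the two. On the same geometries the more reliable ωB97M-V/def2-TZVP puts this step's gas-phase barrier 14.4 kcal/mol higher than B3LYP-D3(BJ)/def2-SVP does.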